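In the step `O(Cc1cc2ccccc2cc1)c1c(F)[c:8]([O-:2])c(c(c1F)F)[N+](=O)[O-].[Br:6][CH2:4]C=C>>Fc1[c:8]([O:2][CH2:4]C=C)c(c(F)c(c1OCc1cc2c(cccc2)cc1)F)[N+]([O-])=O.[Br-:6]`, what do the bonds at C4 look like at the saddle point, and what does that structure cost?

The change drawn is a halide displacement at carbon by an aryloxide.

The reactants are two partners. The substrate is a benzene ring in which C8 carries O2, and O2 bears the formal negative charge. One ring neighbour of C8 carries the nitro group and the other carries a fluorine. The ring bears three fluorines in all, and also an ether oxygen with a naphthylmethyl group. In the allyl bromide, C4 is a methylene carbon between the vinyl group and Br6. In the products, O2 is bonded to both C8 and C4, the oxygen has lost its formal charge, and bromide stands alone as an anion. So O2-C4 forms and C4-Br6 breaks.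

How long are these two bonds at the saddle point, and how far has each changed there? The saddle point shows an O2-C4 length of 1.91 Å and C4-Br6 at 2.65 Å at the saddle point. For comparison, the reactant has C4-Br6 of length 1.98 Å at the reactant end of the path, and the product has O2-C4 at 1.46 Å at the end of the path.

How far each bond has changed is a matter of bond order: charges and Wiberg bond orders were computed with GFN2-xTB. The calculation yields a bond order of 0.37 for O2-C4 at the transition state beside a bond order of 0.37 for C4-Br6. C8-O2 is drawn as a single bond on both sides, so what of it? The optimised structure shows a bond order of 1.33 for C8-O2.

Charge is the next question: which partner gives it up? The substrate has given up charge at the transition state, and the allyl bromide has taken up charge at the saddle point.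

What remains is the cost of this structure. For that, the measure is gas-phase electronic energy, from the complex of the two partners, save where noted. The origin of the coordinates and energies is OrbMol v2 (a neural network potential). The computed step carries a 17.1 kcal/mol barrier. The barrier rests on a single initial conformer. The potential mimics ωB97M-V/def2-TZVPD.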